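`C/[CH:5]=[CH:3]/[CH:6]=[CH:4]/c1ccccc1.FC(F)[CH:2]=[O:8]`

What stays the same in both reactions is the aldehyde `O=CC(F)F` and the methyl group on C5 of the diene. Drawn out with labels, the phenyl member is `C/[CH:5]=[CH:3]/[CH:6]=[CH:4]/c1ccccc1.FC(F)[CH:2]=[O:8]>>C[C@@H:5]1[CH:3]=[CH:6][C@H:4](c2ccccc2)[C@@H:2](C(F)F)[O:8]1`, and the methoxy member is `CO/[CH:4]=[CH:6]/[CH:3]=[CH:5]/C.FC(F)[CH:2]=[O:8]>>CO[C@H:4]1[CH:6]=[CH:3][C@@H:5](C)[O:8][C@@H:2]1C(F)F`. In each, C4-C2 and C5-O8 are the two bonds that form, C6-C3 rises to a double bond and C2-O8, C5-C3 and C6-C4 drop to single bonds.

One thing differs: the group on C4, phenyl in one diene and methoxy in the other. C4 gains a bond in this step: the change sits directly on a reacting atom. A sceptic wants that stated plainly before anything is claimed. What has to be known? Does this one group alter the barrier, and in which direction? Does the charge on C4 differ at the transition state, and the charge on C2, the atom it bonds to? Do the two new bonds get equally far in both members? Does the step end at the same energy?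

Those questions need numbers, and numbers need a convention. Unless the sentence names something else, read every energy as electronic energy at ωB97M-V/def2-TZVP on geometries from B3LYP-D3(BJ)/def2-SVP in the gas phase and every barrier as measured from the separated molecules. The barrier is the thing to settle before the rest. From the methoxy member to the phenyl member the barrier in electronic energy above the separated molecules at ωB97M-V/def2-TZVP//B3LYP-D3(BJ)/def2-SVP in the gas phase goes down by 4.1 kcal/mol, from 22.2 kcal/mol to 18.1 kcal/mol.

Next, the transition states themselves have to be looked at. In each member the reacting atoms form a ring of six atoms, and the shape is exo. Charges and bond orders come into it now. Charges are IAO charges and bond orders are Wiberg bond orders in the IAO basis, at B3LYP-D3(BJ)/def2-SVP.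

The group stands on C4. The atom to examine next is C4 itself, and the question is what charge it carries at the saddle point. The charge on C4 at the transition state of the phenyl member, -0.16 e, is more negative than that at the transition state of the methoxy member, 0.05 e. One end of a bond leaves the other unchecked. The other end of C4-C2 is C2, the carbonyl carbon of the aldehyde. The charge on C2 at the transition state of the methoxy member, 0.08 e, is more negative than that at the transition state of the phenyl member, 0.11 e.

Charge is one measure and progress is another. How far has C4-C2 come in each member, how far has C5-O8 come, and what charges sit on C5 and O8? The two members are about the same in the share of its change in bond order that C4-C2 has made, the share of its change in bond order that C5-O8 has made, the charge on C5 and the charge on O8, all at the transition state. Where, then, does the saddle point stand on the path? The transition state is central in both members.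

The far end of the path is still open. The products are `C[C@@H:5]1[CH:3]=[CH:6][C@H:4](c2ccccc2)[C@@H:2](C(F)F)[O:8]1` and `CO[C@H:4]1[CH:6]=[CH:3][C@@H:5](C)[O:8][C@@H:2]1C(F)F`, each with a closed ring of six atoms that holds O8. What energy does each member reach once that ring is closed? The reaction energy in electronic energy between the separate, relaxed molecules of the two sides at ωB97M-V/def2-TZVP//B3LYP-D3(BJ)/def2-SVP in the gas phase for the methoxy member, -28.3 kcal/mol, is higher than that for the phenyl member, -30.2 kcal/mol.

A last check remains: what of the level used for the geometries? The barrier in electronic energy above the separated molecules at B3LYP-D3(BJ)/def2-SVP in the gas phase for the methoxy member, 15.0 kcal/mol, is higher than that for the phenyl member, 11.8 kcal/mol.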